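Bonds to make and break in `COC[C:6]1=[CH:4][CH:7]=[CH:1][S:3][C:9]1(C)C>>COC[C:6](/[CH:4]=[CH:7]\[CH:1]=[S:3])=[C:9](C)C`: S3-C9 breaks, and no pair of atoms that were apart gets a new bond. The step drawn here, read from left to right, is a six-electron ring opening of a 2H-thiopyran, in which the bond from sulfur to the saturated ring carbon breaks, to an open-chain thiocarbonyl compound with a cis middle double bond. Reactant: one six-membered ring, running S3, C1, C7, C4, C6, C9 and back to S3. Its two double bonds are C6-C4 and C7-C1, and S3 has single bonds to C1 and C9. C9 is the ring carbon with two methyl groups and no hydrogen. C6 bears a methoxymethyl group, while C4, C7 and C1 each bear one hydrogen. Product: the ring is open. S3-C1 rises to a double bond, which leaves S3 as a terminal sulfur on C1. C9-C6 rises to a double bond, with the two methyl groups of C9 now on an alkene end. C4-C7 rises to a double bond, drawn cis, and C6-C4 and C7-C1 each drop to a single bond. Both barriers are electronic energies in the gas phase, counted from the reactant at its lowest located minimum, on geometries from B3LYP-D3(BJ)/def2-SVP. Between B3LYP-D3(BJ)/def2-SVP and ωB97M-V/def2-TZVP this step's barrier moves by +7.9 kcal/mol: from 24.7 kcal/mol to 32.6 kcal/mol. Computed alike, 290 steps of its class show a median move of +8.0 kcal/mol; between +7.2 kcal/mol and +8.5 kcal/mol fall eight of ten moves: this step lies inside that span. The barrier at ωB97M-V/def2-TZVP of a next step computed alike is estimated by its barrier at B3LYP-D3(BJ)/def2-SVP with the class's median added, give or take 0.8 kcal/mol: the sum lay that near in eight of ten or more of the steps counted. The bare distance between this step's two barriers is 7.9 kcal/mol; the sum with the median, 32.7 kcal/mol, is 0.1 kcal/mol off, within the allowance. This step belongs to the 290 steps counted.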